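`FC(F)(F)[C:4]#[N+:2][S-:3].C/[CH:9]=[N:5]/c1ccc(F)cc1`

Read from the structures, a trifluoromethyl group sits on C4, a methyl group and one hydrogen sit on C9, and a para-fluorophenyl group sits on N5 in `FC(F)(F)[C:4]#[N+:2][S-:3].C/[CH:9]=[N:5]/c1ccc(F)cc1>>C[C@H:9]1[C:4](C(F)(F)F)=[N:2][S:3][N:5]1c1ccc(F)cc1`. As drawn, from left to right, this step is a 1,3-dipolar cycloaddition of a nitrile sulfide to an imine. This way round is one of two ways in which these two partners could add; calculation alone does not settle which way such partners take in an experiment. The left-hand molecule is a chain of C4, N2 and S3, with a triple bond between C4 and N2, a formal positive charge on N2 and a formal negative charge on S3. Its partner is an imine, with a double bond between C9 and N5. On the product side stands one molecule, a five-membered ring of C9, C4, N2, S3 and N5, and its structure carries no formal charges. Two bonds are new: C4-C9 joins the carbon of the nitrile sulfide to the imine carbon, and S3-N5 joins the sulfur of the nitrile sulfide to the imine nitrogen. As drawn, no bond between two atoms is gone. C9-N5 drops to a single bond. C4-N2, triple on the left, is drawn as a double bond in the ring. S3, the end atom of the chain on the left, is bonded to two nitrogen atoms on the right, N2 and N5. N5 carries three single bonds in the product, to C9, to S3 and to its aryl group. C9 bears four different substituents, the methyl group, the hydrogen, C4 and N5, and the product is drawn with one defined configuration at this carbon. A reaction energy is the difference between the separate, relaxed molecules of the two sides; only the level of the energy changes: the geometries are those of B3LYP-D3(BJ)/def2-SVP; the energies are electronic, in the gas phase. At B3LYP-D3(BJ)/def2-SVP this step's reaction energy is -35.6 kcal/mol; at B3LYP-D3(BJ)/def2-TZVP it is -32.6 kcal/mol: the reaction energy shifts by +3.0 kcal/mol. Among the 69 steps counted for this class, the same change of level shifts the reaction energy by +5.1 kcal/mol in the median, by +3.6 kcal/mol to +6.6 kcal/mol in eight of ten; not among those counted, this step lies under that span. As to a further step of the class, the reaction energy at B3LYP-D3(BJ)/def2-TZVP is estimated as the one at B3LYP-D3(BJ)/def2-SVP plus 5.1 kcal/mol; the margin is 1.5 kcal/mol (how far the span above reaches from its median); what the margin covers is the shift's spread among the counted steps, not the error of either level. For this step the rule yields -35.6 kcal/mol plus 5.1 kcal/mol, that is -30.5 kcal/mol, where B3LYP-D3(BJ)/def2-TZVP gives -32.6 kcal/mol, a gap of 2.1 kcal/mol, outside the margin. On the same geometries the more reliable ωB97M-V/def2-TZVP gives this step a reaction energy of -45.2 kcal/mol.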